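At the reactant end of the path, each bond stands as drawn in the two molecules of `[H]/[N:6]=[CH:9]/NC[CH3:2].C[CH:8]=[O:3]>>C[CH:8]1[O:3][CH:9]([NH2:6])NC[CH2:2]1`. In `C[CH:8]=[O:3]`, C8 carries a methyl group and a hydrogen and is joined to O3 by a double bond. In `[H]/[N:6]=[CH:9]/NC[CH3:2]`, C9 carries a hydrogen, is joined by a double bond to N6, which bears a hydrogen of its own, and is joined by a single bond to a second nitrogen. That second nitrogen leads through a methylene group to C2, the methyl end of the ethyl chain, and H2 is one of the three hydrogens on C2.

Reading across the arrow, three bonds form: C8-C2, N6-H2 and C9-O3. One bond breaks, C2-H2, so H2 passes from carbon to nitrogen. C9-N6 drops to a single bond, and C8-O3 drops to a single bond. The drawn product `C[CH:8]1[CH2:2]CN[CH:9]([NH2:6])[O:3]1` contains a ring of six atoms, with one oxygen and one nitrogen among them. N6, now with the former H2 as its second hydrogen, stands on C9 as an amino group. In the transition state, the reacting atoms C2, H2, N6, C9, O3 and C8 form a ring of six atoms.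

The drawing settles which bonds change and leaves the height and the sequence open. How high does the path climb? Where on the path does the transition state lie? Do the bonds change together or one after the other? These are questions about this one path, and the discussion keeps to what the calculation shows of it.

Energies enter at this point. Energies are given in electronic energy at B3LYP-D3(BJ)/def2-SVP in the gas phase, unless something else is named, and a barrier is counted from the complex of the two partners. By bond order is meant the Wiberg bond order in the IAO basis, by charge the IAO charge. To look at here are the position of H2 between C2 and N6 and the separations of C8 from C2 and of C9 from O3. 1% into the stretch of the path in which the bonds change, the electronic energy at B3LYP-D3(BJ)/def2-SVP in the gas phase stands at 25.0 kcal/mol above the complex of the two partners; C8-C2 is 2.65 Å long (bond order 0.03), N6-H2 is 1.81 Å long (0.07), C9-O3 is 2.52 Å long (0.02), C2-H2 is 1.09 Å long (0.87).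

The saddle point comes next. Where does it lie? The transition state lies at 29% of the stretch of the path in which the bonds change, and judged by how far the bond changes have come, the transition state is central. The climb to it comes out as a 55.5 kcal/mol barrier in electronic energy above the complex of the two partners at B3LYP-D3(BJ)/def2-SVP in the gas phase. Beside it stands a 57.8 kcal/mol barrier in electronic energy above the complex of the two partners at ωB97M-V/def2-TZVP//B3LYP-D3(BJ)/def2-SVP in the gas phase.

What do the same four bonds look like at that place on the path? 29% into the stretch of the path in which the bonds change, the electronic energy at B3LYP-D3(BJ)/def2-SVP in the gas phase stands at 55.5 kcal/mol above the complex of the two partners; C8-C2 is 2.43 Å long (bond order 0.31), N6-H2 is 1.07 Å long (0.75), C9-O3 is 2.44 Å long (0.06), C2-H2 is 1.84 Å long (0.13). Which of the forming bonds has come the furthest there? N6-H2 is further along than C8-C2 at the transition state, and at the transition state, C9-O3 is less advanced than C8-C2.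

The sequence of the changes is a matter of the whole stretch, and a single point cannot speak for it. Along the path the bonds change in one stage. For H2, along the path C2-H2 and N6-H2 change together. Along the path C2-H2 changes before C8-C2, and along the path C8-C2 changes before C9-O3. Each bond also has its own place on the stretch. C2-H2 is half changed at 14% of the stretch of the path in which the bonds change, and N6-H2 is half changed at 15% of that stretch. For the new carbon-carbon bond and the new carbon-oxygen bond, C8-C2 is half changed at 44% of that stretch, and C9-O3 is half changed at 77% of that stretch.

The pair to look at next is O3 and C9, with C8 and C2 beside them. 99% into the stretch of the path in which the bonds change, the electronic energy at B3LYP-D3(BJ)/def2-SVP in the gas phase stands at 10.3 kcal/mol above the complex of the two partners; C8-C2 is 1.58 Å long (bond order 0.98), N6-H2 is 1.01 Å long (0.91), C9-O3 is 1.67 Å long (0.72), C2-H2 is 2.38 Å long (0.00). At 99% of that stretch the path is not yet at its end: the energy there lies 12.3 kcal/mol above the minimum at the product end of the path. The calculation gives a -2.0 kcal/mol reaction energy in electronic energy between the minima at the two ends of the path at B3LYP-D3(BJ)/def2-SVP in the gas phase.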